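In `C[C:2](=[CH2:8])[O:5][CH2:1][C:7]#[C:3]C1CCCC1>>C[C:2]([CH2:8][C:3](C1CCCC1)=[C:7]=[CH2:1])=[O:5]`, a methyl group stands on C2, which is also bonded to the methylene end C8 and to O5. O5 leads on to the methylene carbon C1, C1 is attached to the alkyne carbon C7, and the other alkyne carbon, C3, carries the cyclopentyl ring. On the product side, C2 still holds its methyl group and now bears O5 as a carbonyl oxygen, C8 links C2 to C3, and C3 keeps the cyclopentyl ring at the start of the cumulated chain C3, C7, C1.

The drawing therefore asks for one new bond and one lost bond: C8-C3 forms and O5-C1 breaks. Around them, C2-O5 rises to a double bond, C1-C7 rises to a double bond and C8-C2 drops to a single bond, while the triple bond C7-C3 becomes a double bond. As drawn, from left to right, this step is a propargyl Claisen-type [3,3]-sigmatropic rearrangement to an allene. At the saddle point the reacting atoms form a ring of six atoms.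

The saddle point and the minima on both sides were optimised at B3LYP-D3(BJ)/def2-SVP, and B3LYP-D3(BJ)/def2-TZVP and M06-2X/def2-TZVP are single points on those structures. How high is the barrier at each of these levels, and how far apart do they lie for this one saddle point? Unless something else is named, barriers are counted from the minimum at the reactant end of the path and given in electronic energy, in the gas phase, at B3LYP-D3(BJ)/def2-SVP.

The move to M06-2X/def2-TZVP comes up for this step as a shift of its own. In electronic energy in the gas phase, the change from B3LYP-D3(BJ)/def2-SVP to M06-2X/def2-TZVP//B3LYP-D3(BJ)/def2-SVP raises the barrier, counted from the minimum at the reactant end of the path, by 5.4 kcal/mol. Now the barriers themselves, level by level. For this step, keeping the structures of the saddle point and of the minima on both sides as B3LYP-D3(BJ)/def2-SVP gave them, the barrier in electronic energy above the minimum at the reactant end of the path in the gas phase is 25.1 kcal/mol at B3LYP-D3(BJ)/def2-SVP, 24.1 kcal/mol at B3LYP-D3(BJ)/def2-TZVP and 30.5 kcal/mol at M06-2X/def2-TZVP.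

What remains open is the energy between the two ends of the path, the allene `C=C=C(CC(C)=O)C1CCCC1` against `C=C(C)OCC#CC1CCCC1`. Starting from the level of the geometry, the calculation has a reaction energy that comes to -23.8 kcal/mol in electronic energy between the minima at the two ends of the path at B3LYP-D3(BJ)/def2-SVP in the gas phase. Next comes a reaction energy that comes to -23.8 kcal/mol in electronic energy between the minima at the two ends of the path at B3LYP-D3(BJ)/def2-TZVP//B3LYP-D3(BJ)/def2-SVP in the gas phase. Then comes a reaction energy that comes to -20.1 kcal/mol in electronic energy between the minima at the two ends of the path at M06-2X/def2-TZVP//B3LYP-D3(BJ)/def2-SVP in the gas phase.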